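In `[CH:8]#[N+:1][O-:6].COC(=O)[C:9]#[C:3]C(F)(F)F>>COC(=O)[c:9]1[o:6][n:1][cH:8][c:3]1C(F)(F)F` the bonds to be made are C8-C3 and O6-C9, and no bond is drawn as breaking outright. The step drawn here, read from left to right, is a 1,3-dipolar cycloaddition of a nitrile oxide to an alkyne. The nitrile oxide `[CH:8]#[N+:1][O-:6]` is a chain of three heavy atoms: C8 carries one hydrogen and is joined by a triple bond to N1, N1 bears a formal positive charge, and O6, at the other end, bears a formal negative charge. The alkyne `COC(=O)[C:9]#[C:3]C(F)(F)F` has no hydrogen on its triple bond. Its two ends differ: C9 carries a methyl ester group through the carbonyl carbon, and C3 carries a trifluoromethyl group. The drawn pairing joins C8 of the nitrile oxide to C3 and O6 to C9, so the oxygen end goes to the ester-bearing carbon and the carbon end to the carbon with the trifluoromethyl group. At the saddle point the reacting atoms C8, N1, O6, C9 and C3 form a ring of five atoms. N1-O6 is drawn as a single bond on both sides of the reaction. C8-N1 and C3-C9 are drawn as triple bonds in the reactants, and neither remains a triple bond in the product. The product holds one new ring of five atoms, closed by C8-C3 and O6-C9; N1 and O6 no longer bear formal charges, C9 now bears O6 and the ester group, and C3 bears C8 and the trifluoromethyl group. Both barriers are electronic energies in the gas phase, counted from the separated molecules, on geometries from B3LYP-D3(BJ)/def2-SVP. -2.0 kcal/mol: by so much this step's barrier moves from M06-2X/def2-TZVP, 12.8 kcal/mol, to ωB97M-V/def2-TZVP, 10.8 kcal/mol. In its class, 111 steps computed alike, the same change comes to -2.9 kcal/mol in the median and to between -3.8 kcal/mol and -1.5 kcal/mol in eight of ten: this step lies inside that span. In eight of ten or more of these steps the class's median, added to the barrier at M06-2X/def2-TZVP, gave the barrier at ωB97M-V/def2-TZVP to within 1.4 kcal/mol: on a next step of the class computed alike allow for that much. For this step the sum is 9.9 kcal/mol and the barrier at ωB97M-V/def2-TZVP 10.8 kcal/mol: 0.9 kcal/mol apart, within the allowance; with nothing added the two barriers lie 2.0 kcal/mol apart; this step is itself among the 111 steps counted.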